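A: Three bonds have to change in `C[C:9](=O)[O:4][N-:7][C:5](=[O:3])[C:1](C)(C)c1ccccc1F>>C[C:9](=O)[O-:4].C[C:1](C)(c1ccccc1F)[N:7]=[C:5]=[O:3]`: C1-N7 forms, and C1-C5 and N7-O4 break. The step drawn here, read from left to right, is a Lossen rearrangement of an O-acyl hydroxamate anion to an isocyanate and a carboxylate ion.

B: Read the left side for me. What carries the charge, and what is attached to what?

A: N7 carries the formal negative charge. It is bonded to O4 of the acyloxy group and to C5, the carbonyl carbon that holds O3. C1 stands on C5 and bears two methyl groups and a fluorinated benzene ring.

B: And the right side?

A: O4 has left with its acyl group as the carboxylate ion. C1 now stands on N7, and C5-N7 rises to a double bond, which gives the chain C1, N7, C5, O3.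

B: So C1 travels from C5 to N7, and O4 departs. How high is the saddle point of that change? And when people quote "the barrier", how many numbers hide behind that one word?

A: Start with the convention. The setting, unless another is named: electronic energy, ωB97M-V/def2-TZVP//B3LYP-D3(BJ)/ma-def2-SVP (with p functions on hydrogen), a conductor-like polarizable continuum model of water, with a barrier measured from the reactant at its lowest located minimum; the geometries were optimised in that medium too. On that footing, the step has a 32.4 kcal/mol barrier at ωB97M-V/def2-TZVP//B3LYP-D3(BJ)/ma-def2-SVP (with p functions on hydrogen) in a conductor-like polarizable continuum model of water, in electronic energy, above the reactant at its lowest located minimum.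

B: That is a bare electronic number. What comes with the zero-point term?

A: With zero-point energy, the step shows a 29.5 kcal/mol barrier at ωB97M-V/def2-TZVP//B3LYP-D3(BJ)/ma-def2-SVP (with p functions on hydrogen) in a conductor-like polarizable continuum model of water, in electronic energy with zero-point energy, above the reactant at its lowest located minimum.

B: Enthalpy next?

A: Enthalpy gives a 30.2 kcal/mol barrier at ωB97M-V/def2-TZVP//B3LYP-D3(BJ)/ma-def2-SVP (with p functions on hydrogen) in a conductor-like polarizable continuum model of water, in enthalpy, above the reactant at its lowest located minimum.

B: And free energy, where the low modes enter as well?

A: The harmonic treatment gives a 27.5 kcal/mol barrier at ωB97M-V/def2-TZVP//B3LYP-D3(BJ)/ma-def2-SVP (with p functions on hydrogen) in a conductor-like polarizable continuum model of water, in free energy (harmonic, 1 atm), above the reactant at its lowest located minimum. Handling the low modes after Grimme, the calculation finds a 28.4 kcal/mol barrier at ωB97M-V/def2-TZVP//B3LYP-D3(BJ)/ma-def2-SVP (with p functions on hydrogen) in a conductor-like polarizable continuum model of water, in free energy (low modes after Grimme, 1 atm), above the reactant at its lowest located minimum.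

B: Both of those carry a standard state. What is that?

A: The standard state of a dissolved species is the reference concentration or pressure at which each species is taken to be present when its free energy is stated. Under the other standard state, the harmonic treatment yields a 27.5 kcal/mol barrier at ωB97M-V/def2-TZVP//B3LYP-D3(BJ)/ma-def2-SVP (with p functions on hydrogen) in a conductor-like polarizable continuum model of water, in free energy (harmonic, 1 M), above the reactant at its lowest located minimum. For the low-mode treatment, that standard state brings a 28.4 kcal/mol barrier at ωB97M-V/def2-TZVP//B3LYP-D3(BJ)/ma-def2-SVP (with p functions on hydrogen) in a conductor-like polarizable continuum model of water, in free energy (low modes after Grimme, 1 M), above the reactant at its lowest located minimum.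

B: So far every number sat on the same level of theory. Keep the geometries and swap the level: what then?

A: With the saddle point and the minima on both sides kept as optimised at B3LYP-D3(BJ)/ma-def2-SVP (with p functions on hydrogen), the barrier in electronic energy above the reactant at its lowest located minimum in a conductor-like polarizable continuum model of water comes to 26.4 kcal/mol at B3LYP-D3(BJ)/ma-def2-SVP (with p functions on hydrogen), 23.4 kcal/mol at B3LYP-D3(BJ)/def2-TZVP, 33.4 kcal/mol at M06-2X/def2-TZVP and 32.4 kcal/mol at ωB97M-V/def2-TZVP.

B: Where does the step lead, then?

A: The path ends with a -31.9 kcal/mol reaction energy at ωB97M-V/def2-TZVP//B3LYP-D3(BJ)/ma-def2-SVP (with p functions on hydrogen) in a conductor-like polarizable continuum model of water, in electronic energy, between the minima at the two ends of the path. The step also has a -36.6 kcal/mol reaction energy at B3LYP-D3(BJ)/ma-def2-SVP (with p functions on hydrogen) in a conductor-like polarizable continuum model of water, in electronic energy, between the minima at the two ends of the path.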